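In `F[C@H:8]([CH:4]=[CH2:9])[CH2:1][C:2](F)=[CH2:6]>>F/[CH:8]=[CH:4]/[CH2:9][CH2:6][C:2](F)=[CH2:1]`, the bond to make is C9-C6 and the bond to break is C8-C1. The drawing also shows what happens to the neighbouring bonds: C9-C4 drops to a single bond and C4-C8 rises to a double bond, while C2-C6 drops to a single bond and C1-C2 rises to a double bond. The two fluorine atoms stay on C8 and C2.

As drawn, from left to right, this step is a Cope rearrangement.

Where was the geometry found? The saddle point and the minima on both sides were optimised at B3LYP-D3(BJ)/def2-SVP. At the saddle point the reacting atoms form a ring of six atoms, and that ring is a chair. Every other level in this text is a single point on those geometries.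

What stays open is how high the barrier of this step stands, and how far that number differs from level to level. What does each of the other levels do to it, and in which direction? For the energies, the level is B3LYP-D3(BJ)/def2-SVP in the gas phase, the energies are given in electronic energy and a barrier is counted from the reactant at its lowest located minimum, unless something else is named.

Start with B3LYP/6-31G(d). In electronic energy in the gas phase, the change from B3LYP-D3(BJ)/def2-SVP to B3LYP/6-31G(d)//B3LYP-D3(BJ)/def2-SVP raises the barrier, counted from the reactant at its lowest located minimum, by 1.7 kcal/mol.

Next comes B3LYP-D3(BJ)/6-31G(d), on the same geometries. In electronic energy in the gas phase, the change from B3LYP-D3(BJ)/def2-SVP to B3LYP-D3(BJ)/6-31G(d)//B3LYP-D3(BJ)/def2-SVP moves the barrier, counted from the reactant at its lowest located minimum, by 0.6 kcal/mol: the two values count as about the same.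

Then B3LYP-D3(BJ)/def2-TZVP takes its turn. In electronic energy in the gas phase, the change from B3LYP-D3(BJ)/def2-SVP to B3LYP-D3(BJ)/def2-TZVP//B3LYP-D3(BJ)/def2-SVP moves the barrier, counted from the reactant at its lowest located minimum, by 0.0 kcal/mol: the two values count as about the same.

The remaining level is M06-2X/6-31G(d). In electronic energy in the gas phase, the change from B3LYP-D3(BJ)/def2-SVP to M06-2X/6-31G(d)//B3LYP-D3(BJ)/def2-SVP raises the barrier, counted from the reactant at its lowest located minimum, by 3.0 kcal/mol.

With the shifts settled, how high is the barrier itself at each of these levels? On the geometries optimised at B3LYP-D3(BJ)/def2-SVP, the saddle point's and those of the minima on both sides, the barrier in electronic energy above the reactant at its lowest located minimum in the gas phase comes to 34.2 kcal/mol at B3LYP-D3(BJ)/def2-SVP, 35.9 kcal/mol at B3LYP/6-31G(d), 33.6 kcal/mol at B3LYP-D3(BJ)/6-31G(d), 34.2 kcal/mol at B3LYP-D3(BJ)/def2-TZVP and 37.2 kcal/mol at M06-2X/6-31G(d).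

One question remains: what separates the two ends of the step in energy? The step starts from `C=C[C@@H](F)CC(=C)F` and ends at `C=C(F)CC/C=C/F`. The geometry's own level comes with a 0.1 kcal/mol reaction energy between the reactant and the product, each at its lowest located minimum, in electronic energy at B3LYP-D3(BJ)/def2-SVP in the gas phase. Then comes a 0.3 kcal/mol reaction energy between the reactant and the product, each at its lowest located minimum, in electronic energy at B3LYP/6-31G(d)//B3LYP-D3(BJ)/def2-SVP in the gas phase. Next stands a 0.3 kcal/mol reaction energy between the reactant and the product, each at its lowest located minimum, in electronic energy at B3LYP-D3(BJ)/6-31G(d)//B3LYP-D3(BJ)/def2-SVP in the gas phase. The fourth value is a 0.3 kcal/mol reaction energy between the reactant and the product, each at its lowest located minimum, in electronic energy at B3LYP-D3(BJ)/def2-TZVP//B3LYP-D3(BJ)/def2-SVP in the gas phase. The fifth is a 0.5 kcal/mol reaction energy between the reactant and the product, each at its lowest located minimum, in electronic energy at M06-2X/6-31G(d)//B3LYP-D3(BJ)/def2-SVP in the gas phase.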